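Bonds to make and break, by atom label, read straight off this drawing: `COC(=O)C[N:4]=[N+:3]=[N-:9].C[C:2](CO)=[CH2:6]>>COC(=O)C[N:4]1[N:3]=[N:9][CH2:6][C@:2]1(C)CO`. As drawn, from left to right, this step is a 1,3-dipolar cycloaddition of an azide to an alkene.

Left side, two molecules. The azide `COC(=O)C[N:4]=[N+:3]=[N-:9]` is a chain of three nitrogens, N4, N3 and N9, on the methylene of a methyl ester arm. N4 is the nitrogen bonded to that methylene, N3 is the central one with the formal plus charge, and N9 is the terminal one with the formal minus charge. The alkene `[CH2:6]=[C:2](C)CO` has its double bond between C2 and C6. C6 is a bare methylene end; C2 bears a methyl group and a hydroxymethyl group. Right side, one molecule: `COC(=O)C[N:4]1[N:3]=[N:9][CH2:6][C@:2]1(C)CO`, a five-membered ring of N4, N3, N9, C6 and C2, with both formal charges gone. Two new bonds to note: N4-C2 forms between the nitrogen bearing the ester arm and the substituted alkene carbon, and N9-C6 forms between the terminal nitrogen and the methylene end. Nothing is cut outright in the drawing: N4-N3 drops to a single bond, and C2-C6 drops to a single bond. C2 is a stereocentre in the product, drawn with one configuration.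

Throughout this class two molecules become one; the geometries, the harmonic frequencies and the energies all come from one level, B3LYP-D3(BJ)/def2-SVP in the gas phase; both reaction energies are taken between the separate, relaxed molecules of the two sides, the reactant side's energy being taken off the product side's. This step has an electronic reaction energy of -36.5 kcal/mol; with zero-point energy it stands at -32.1 kcal/mol: a correction of +4.4 kcal/mol. Every vibration keeps some energy even at absolute zero, its zero-point energy; two molecules end as one, so free motion has turned into further vibrations, and the product side holds more zero-point energy. Across all classes, over 22,029 computed steps in which two molecules become one (none larger than 28 non-hydrogen atoms), around a median of +4.5 kcal/mol, four in five of the corrections lie from +3.4 kcal/mol to +5.6 kcal/mol; where no class is known, add 4.5 kcal/mol to the electronic reaction energy and keep a margin of 1.1 kcal/mol. That count is mostly of cycloadditions, though, and a whole class of any kind can lie outside its margin. Narrowed to this class (636 counted steps) the median correction is +4.0 kcal/mol and four in five fall between +3.6 kcal/mol and +4.5 kcal/mol; this step's own correction lies inside that range. To estimate the reaction energy with zero-point energy of a further step of this class, add 4.0 kcal/mol to its electronic reaction energy and allow 0.5 kcal/mol, that range's farthest reach from its median; the margins told here describe the correction's spread, not the reaction energy's accuracy. The coarser rule, worked on this step, gives -32.0 kcal/mol where the calculation has -32.1 kcal/mol: 0.1 kcal/mol apart, inside the coarser rule's margin of 1.1 kcal/mol. The class's rule yields -36.5 kcal/mol plus 4.0 kcal/mol, that is -32.5 kcal/mol, and leaves 0.4 kcal/mol to the computed -32.1 kcal/mol: inside the class's margin of 0.5 kcal/mol; on this step the rule by the count of molecules is the closer of the two.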